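In `C[C:1](C)=[C:6]=O.c1coc([C:9]#[CH:7])c1>>C[C:1]1(C)[C:6](=O)[CH:7]=[C:9]1c1ccco1` the bonds to be made are C1-C9 and C6-C7, and no bond is broken. The step drawn here, read from left to right, is a [2+2] cycloaddition of a ketene with an alkyne to a cyclobutenone. The ketene `C[C:1](C)=[C:6]=O` offers two neighbouring carbons. C1 bears two methyl groups and no hydrogen, and a double bond joins it to C6. C6 lies between C1 and the ketene oxygen, with a double bond to each, and carries no further group. The alkyne `[CH:7]#[C:9]c1ccco1` offers the two carbons of its triple bond. C7 is the terminal carbon and bears one hydrogen. C9 is the inner carbon and is attached to a furan ring, at the ring carbon next to the furan oxygen. The furan ring stands on the alkyne as a substituent, and none of its own bonds is among those that change. The labels give the pairing of the ends: C1, with its two methyl groups, is joined to C9, which bears the furan ring, and C6, which bears the oxygen, is joined to C7, which bears the hydrogen. C1-C6 drops to a single bond. C7-C9 drops to a double bond. The carbon-oxygen double bond at C6 remains as drawn. New in the product `C[C:1]1(C)[C:6](=O)[CH:7]=[C:9]1c1ccco1` is a four-membered carbon ring of C1, C6, C7 and C9, in which C1 holds both methyl groups, C6 is a ketone carbon, and C7 and C9 are the two alkene carbons, with the hydrogen on C7 and the furan ring on C9. Gas phase, electronic energies, barriers from the separated molecules; the geometries come from B3LYP-D3(BJ)/def2-SVP. Between B3LYP/def2-SVP and B3LYP-D3(BJ)/def2-SVP this step's barrier moves by -5.7 kcal/mol: from 20.1 kcal/mol to 14.4 kcal/mol. Eight of ten of the 51 steps of its class computed alike show a move between -8.1 kcal/mol and -4.7 kcal/mol, with a median of -6.5 kcal/mol: this step lies inside that span. Add the class's median to a barrier at B3LYP/def2-SVP: in eight of ten or more of these steps the sum lay within 1.8 kcal/mol of the barrier at B3LYP-D3(BJ)/def2-SVP; on a next step of the class allow for as much. For this step the sum is 13.6 kcal/mol and the barrier at B3LYP-D3(BJ)/def2-SVP 14.4 kcal/mol: 0.8 kcal/mol apart, within the allowance; without the median added the miss is 5.7 kcal/mol; this step is one of the 51 steps counted.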